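A forecaster working blind had the drawn structures and the list of bonds that change, and it had no energy, length or bond order from the calculation. The step before it is `C[C:9]1=[C:5](C(F)(F)F)[CH2:8][O:2][C:1](=O)[CH2:3]1>>C[C:9]([C:5](C(F)(F)F)=[CH2:8])=[CH2:3].O=[C:1]=[O:2]`. The step drawn here, read from left to right, is a retro-hetero-Diels-Alder loss of carbon dioxide from a 3,6-dihydro-2-pyranone to a diene. The ring of `C[C:9]1=[C:5](C(F)(F)F)[CH2:8][O:2][C:1](=O)[CH2:3]1` has six atoms. Going round it from the carbonyl carbon C1, one meets O2, C8, C5, C9 and C3. C5 carries the trifluoromethyl group, C9 carries a methyl group, and the two share the ring's double bond. The bonds C3-C1 and C8-O2 break. C3-C9 rises to a double bond, C5-C8 rises to a double bond, and O2-C1 rises to a double bond, while C9-C5 drops to a single bond. C1 and O2 leave as `O=C=O`, and the four ring carbons that remain end up in `C=C(C)C(=C)C(F)(F)F`.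

The forecaster reasoned that carbon dioxide was an unusually stable fragment to lose and that the diene would gain conjugation. It reasoned that the loss of two sigma bonds for two pi bonds should keep the step from being strongly downhill. It concluded that the transition state should be central. The forecaster thought that the methyl group on C9 would ease the step slightly, and it thought that the trifluoromethyl group on C5 would make the step harder. The forecaster expected a barrier like those of thermal extrusions. It expected C3-C1 to be stretched further than C8-O2 at the transition state. It reasoned that carbon-carbon cleavage had a longer path to complete and that the oxygen end would retain partial bonding longer.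

The calculation now takes over, with the energy first. For the energies, barriers are counted from the minimum at the reactant end of the path; unless something else is named they are given in electronic energy, in the gas phase, at ωB97M-V/def2-TZVP//B3LYP-D3(BJ)/def2-SVP. Keeping the structures of the saddle point and of the minima on both sides as B3LYP-D3(BJ)/def2-SVP gave them, the barrier in electronic energy above the minimum at the reactant end of the path in the gas phase is 39.2 kcal/mol at B3LYP-D3(BJ)/def2-SVP, 36.3 kcal/mol at B3LYP-D3(BJ)/def2-TZVP, 44.8 kcal/mol at M06-2X/6-311+G(d,p), 42.0 kcal/mol at PBE0-D3(BJ)/def2-TZVP and 44.2 kcal/mol at ωB97M-V/def2-TZVP. The blind forecast of 40.0 kcal/mol for the barrier in electronic energy above the minimum at the reactant end of the path at ωB97M-V/def2-TZVP//B3LYP-D3(BJ)/def2-SVP in the gas phase came out 4.2 kcal/mol too low. Overall the step has a reaction energy in electronic energy between the minima at the two ends of the path at ωB97M-V/def2-TZVP//B3LYP-D3(BJ)/def2-SVP in the gas phase that comes to -0.2 kcal/mol. Continuum solvent is the next question. Going from the gas phase to a conductor-like polarizable continuum model of acetonitrile at B3LYP-D3(BJ)/def2-SVP, in electronic energy, lowers the barrier, counted from the reactant at its lowest located minimum, by 1.4 kcal/mol. Going from the gas phase to the SMD (solvation model based on density) continuum model of toluene at B3LYP-D3(BJ)/def2-SVP, in electronic energy, moves the barrier, counted from the reactant at its lowest located minimum, by 0.0 kcal/mol, which counts as about the same.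

The geometry comes next, beginning with the carbon-carbon bond. The computed path runs from a C3-C1 distance of 1.52 Å at the reactant end of the path to a C3-C1 distance of 1.80 Å at the transition state. The forecast of 2.25 Å for C3-C1 came out 0.45 Å too long. For the carbon-oxygen bond, the optimised structures show a C8-O2 distance of 1.43 Å at the reactant end of the path and then a C8-O2 distance of 2.14 Å at the transition state. The forecast of 2.05 Å for C8-O2 came out 0.09 Å too short, which counts as a hit. The forecast that C3-C1 would be stretched further than C8-O2 at the transition state does not hold. The motion across the barrier has a single imaginary frequency of 562i cm-1. C3-C1 makes up 63% of the stretching of the two breaking bonds in the imaginary mode, and C8-O2 makes up 37% of the stretching of the two breaking bonds in the imaginary mode.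

The charges are IAO charges and the bond orders are of Wiberg's kind, in the IAO basis, at B3LYP-D3(BJ)/def2-SVP. The bond order of C3-C1 at the transition state, 0.59, is larger than that of C8-O2, 0.29. Three of the other bonds carry a bond order of 1.31 for C3-C9 at the transition state, a bond order of 1.49 for C5-C8 and a bond order of 1.52 for O2-C1. The fourth shows a bond order of 1.31 for C9-C5. Along the path the bonds change in one stage, and along the path C8-O2 changes before C3-C1. C3-C1 has made 39% of its change in bond order at the transition state, and C8-O2 has made 69% of its change in bond order. On average the two breaking bonds stand at 54% of their change in bond order. The blind forecast that the transition state would be central holds: the saddle point is central.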